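What sits on the atoms that react? The step as drawn is `[CH2:3]=[NH+:1][CH2-:2].CCO[C:4]1=[CH:7]CCC1>>CCO[C@@:4]12CCC[C@@H:7]1[CH2:2][NH:1][CH2:3]2`. In the first molecule, N1 bears one hydrogen and a positive charge, and it stands between two carbons, C3 and C2, each with two hydrogens and no further group. C2 carries the negative charge, and C3 is joined to N1 by a double bond. In the second molecule, C4 bears the ethoxy group and C7 bears one hydrogen. These two atoms are joined by a double bond, and both lie in a ring of five carbons, with a methylene group next to each.

What has to change? Two bonds must form, C3-C4 and C2-C7, and they close a new ring of five atoms in the product, `CCO[C@@:4]12CCC[C@@H:7]1[CH2:2][NH:1][CH2:3]2`. C3-N1 drops to a single bond, and C4-C7 drops to a single bond. The step drawn here, read from left to right, is a 1,3-dipolar cycloaddition of an azomethine ylide to an alkene. The group on the reacting carbon of the ring sits under the dipole's middle atom, and the ring that holds the reacting double bond points away from that atom.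

Where was the saddle point found? It was optimised at B3LYP-D3(BJ)/def2-SVP in gas phase, as were the minima on both sides. At the saddle point the reacting atoms form a ring of five atoms. Every other level named below is a single point on those geometries. How high is the barrier, and how far does the number differ from level to level? Unless something else is named, barriers are counted from the separated molecules and given in electronic energy, in the gas phase, at B3LYP-D3(BJ)/def2-SVP.

What happens at a level that keeps the basis set of the geometry's own level? Set against B3LYP-D3(BJ)/def2-SVP, PBE0-D3(BJ)/def2-SVP//B3LYP-D3(BJ)/def2-SVP moves the barrier, counted from the separated molecules, by 0.6 kcal/mol: the two values count as about the same; both barriers are in electronic energy in the gas phase. Next comes a level that differs in functional and in basis set at once: set against B3LYP-D3(BJ)/def2-SVP, ωB97X-D/6-311+G(d,p)//B3LYP-D3(BJ)/def2-SVP raises the barrier, counted from the separated molecules, by 2.5 kcal/mol; both barriers are in electronic energy in the gas phase. Two levels remain, and they share a basis set. For the first of the pair, set against B3LYP-D3(BJ)/def2-SVP, M06-2X/6-31G(d)//B3LYP-D3(BJ)/def2-SVP moves the barrier, counted from the separated molecules, by 0.6 kcal/mol: the two values count as about the same; both barriers are in electronic energy in the gas phase. For the second, set against B3LYP-D3(BJ)/def2-SVP, B3LYP-D3(BJ)/6-31G(d)//B3LYP-D3(BJ)/def2-SVP lowers the barrier, counted from the separated molecules, by 1.5 kcal/mol; both barriers are in electronic energy in the gas phase.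

A shift alone leaves open where the barrier stands. What is the height at each level? The calculation starts from a 3.1 kcal/mol barrier at B3LYP-D3(BJ)/def2-SVP in the gas phase, in electronic energy, above the separated molecules. In the same order of levels, next stands a 2.5 kcal/mol barrier at PBE0-D3(BJ)/def2-SVP//B3LYP-D3(BJ)/def2-SVP in the gas phase, in electronic energy, above the separated molecules. Then comes a 5.6 kcal/mol barrier at ωB97X-D/6-311+G(d,p)//B3LYP-D3(BJ)/def2-SVP in the gas phase, in electronic energy, above the separated molecules. The first of the pair comes with a 2.5 kcal/mol barrier at M06-2X/6-31G(d)//B3LYP-D3(BJ)/def2-SVP in the gas phase, in electronic energy, above the separated molecules. The second has two numbers to its name, one for each starting point: a 1.6 kcal/mol barrier at B3LYP-D3(BJ)/6-31G(d)//B3LYP-D3(BJ)/def2-SVP in the gas phase, in electronic energy, above the separated molecules and an 8.2 kcal/mol barrier at B3LYP-D3(BJ)/6-31G(d)//B3LYP-D3(BJ)/def2-SVP in the gas phase, in electronic energy, above the complex of the two partners. The depth of the complex is no sharp number here: in a double-zeta basis close partners borrow each other's basis functions, and that lowers both the complex and the transition state by a few kcal/mol against the separated molecules.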